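Let us start at the board with the two partners and the ring they make: `[N-:5]=[N+:1]=[O:2].C[C:3]#[C:4]c1ccc(C#N)cc1>>C[c:3]1[o:2][n:1][n:5][c:4]1-c1ccc(C#N)cc1`.

On the alkyne, C3 carries a methyl group and C4 carries a benzene ring, and that ring holds a cyano group para to the alkyne. So the two alkyne carbons differ: one has an alkyl neighbour, the other an aryl neighbour. On the other partner we have three atoms in a row, O2, N1 and N5. N1 is drawn with a formal positive charge, N5 with a formal negative charge, and O2 with none. N1 is doubly bonded to each of its two neighbours.

Now we compare the two sides of the arrow. O2 ends up joined to C3, the carbon with the methyl group, and N5 ends up joined to C4, the carbon with the benzene ring. Two bonds form, O2-C3 and N5-C4, and nothing is drawn as broken. C3 and C4 are bonded on both sides of the arrow, and so are N1 with O2 and N1 with N5. The new ring on the right is a five-membered ring. The benzene ring and the cyano group are drawn alike on both sides.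

The step drawn here, read from left to right, is a 1,3-dipolar cycloaddition of nitrous oxide to an alkyne.

Energies and bond orders come next, so we fix our terms. The setting, unless another is named: electronic energy, B3LYP-D3(BJ)/def2-SVP, the gas phase, with a barrier measured from the complex of the two partners. The bond orders are of Wiberg's kind, in the IAO basis and the charges are IAO charges.

On the path, the pairs of atoms to watch are O2 with C3 and N5 with C4. 2% of the way along the stretch of the path in which the bonds change, the electronic energy at B3LYP-D3(BJ)/def2-SVP in the gas phase lies 20.4 kcal/mol above the complex of the two partners; O2-C3 measures 2.43 Å (bond order 0.06), N5-C4 measures 2.41 Å (0.07).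

Where does the transition state lie? The transition state is reached at 32% of the stretch of the path in which the bonds change.

How high is that saddle point? The calculation arrives at a 29.3 kcal/mol barrier at B3LYP-D3(BJ)/def2-SVP in the gas phase, in electronic energy, above the complex of the two partners. Beside it we write a 33.1 kcal/mol barrier at ωB97M-V/def2-TZVP//B3LYP-D3(BJ)/def2-SVP in the gas phase, in electronic energy, above the complex of the two partners.

How far along is this transition state, judged by the bond orders? The two forming bonds have made 26% of their change in bond order at the transition state, on average: by that measure (under 40% early, over 60% late) it is early; where it lies on the way, in per cent of the stretch, is another measure. The path runs in one stage.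

What do O2-C3 and N5-C4 look like at the close of the stretch in which the bonds change? 100% of the way along the stretch of the path in which the bonds change, the electronic energy at B3LYP-D3(BJ)/def2-SVP in the gas phase lies 29.7 kcal/mol below the complex of the two partners; O2-C3 measures 1.39 Å (bond order 1.11), N5-C4 measures 1.42 Å (1.18). At 100% of that stretch the path is not yet at its end: the energy there lies 9.7 kcal/mol above the minimum at the product end of the path. The calculation gives a reaction energy of -39.4 kcal/mol at B3LYP-D3(BJ)/def2-SVP in the gas phase, in electronic energy, between the minima at the two ends of the path.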